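`[F:9][C:4][F:8].CC(C)(c1ccc(C#N)cc1)[C:2]#[CH:3]`

Two fluorines, F8 and F9, sit on C4, a single hydrogen sits on C3 at the open end of the triple bond, and C2 at the other end of that bond carries a carbon with two methyl groups and a benzene ring, as drawn in `[F:9][C:4][F:8].CC(C)(c1ccc(C#N)cc1)[C:2]#[CH:3]>>CC(C)(c1ccc(C#N)cc1)[C:2]1=[CH:3][C@@:4]1([F:9])[F:8]`. As drawn, from left to right, this step is an addition of a singlet carbene to an alkyne (a cyclopropene forms). On the left stand two separate molecules. The first, `[F:9][C:4][F:8]`, is difluorocarbene: one carbon, C4, bonded to F8 and F9 and to nothing else. The second, `[CH:3]#[C:2]C(C)(C)c1ccc(C#N)cc1`, is a terminal alkyne, with C3 as its end carbon and C2 as the triple-bonded neighbour. The carbon attached to C2 bears no hydrogen: its four bonds go to C2, to the two methyl groups and to the benzene ring. The benzene ring therefore stands one carbon away from C2 and has no direct bond to either alkyne carbon. A cyano group sits on that ring, para to the point of attachment. Neither the cyano group, the benzene ring nor the methyl groups take part in any bond change as drawn. Every atom on the left appears again on the right, with none added and none removed. Two bonds form, and both end at C4: C4-C3 and C4-C2. C3-C2 drops to a double bond. What is new in `CC(C)([C:2]1=[CH:3][C:4]1([F:9])[F:8])c1ccc(C#N)cc1` is a three-membered ring of C2, C3 and C4, with the double bond between C2 and C3, and C4 now bears two fluorines and two ring bonds. Barriers from the separated molecules, in electronic energy, in the gas phase, on geometries optimised at B3LYP-D3(BJ)/def2-SVP. This step's barrier reads 3.7 kcal/mol at B3LYP-D3(BJ)/def2-SVP and 7.2 kcal/mol at B3LYP-D3(BJ)/def2-TZVP, a move by +3.5 kcal/mol. Of its class 30 steps are computed alike: for them that move has a median of +2.9 kcal/mol, and eight of ten lie between +2.3 kcal/mol and +3.5 kcal/mol: this step lies at the upper edge of that span. For a next step of this class computed alike: add the class's median to the barrier at B3LYP-D3(BJ)/def2-SVP and allow for 0.6 kcal/mol: in eight of ten or more of these steps the sum lay that near the barrier at B3LYP-D3(BJ)/def2-TZVP. For this step too the sum came within the allowance: 6.6 kcal/mol, 0.6 kcal/mol from its barrier at B3LYP-D3(BJ)/def2-TZVP; taken as it is, the barrier at B3LYP-D3(BJ)/def2-SVP misses that at B3LYP-D3(BJ)/def2-TZVP by 3.5 kcal/mol; this step is one of the 30 steps counted.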